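In the reactant `[H]/N=[C:5](\C)[C:3](=C)[N:1]=[C:8]=C`, the nitrogen N1 sits between two carbons. On one side it is singly bonded to C3, a carbon that also carries a terminal methylene group through a double bond. On the other side it is doubly bonded to C8, which is itself doubly bonded to a further methylene end. C3 bears one more substituent, the carbon C5. C5 carries a methyl group and is doubly bonded to an imine nitrogen with one hydrogen. In the product `[H]/N=[C:5](\C)[N+:1]([C-:8]=C)=[C:3]=C`, C5 with its methyl and imino groups is attached to N1, N1 has a formal positive charge and C8 a formal negative one. As drawn, C5-N1 forms and C3-C5 breaks. The atoms N1, C3 and C5 make up a ring of three atoms at the transition state.

From the structures alone, a forecaster expected a product with separated charges to lie above the neutral reactant in energy. The forecaster reasoned that such a balance should place the transition state late and should make the barrier large. On the sequence, the forecaster argued that the lone pair of N1 would attack the imine carbon C5 while C5 was still attached to C3. It reasoned that the C3-C5 bond would have no cause to lengthen until the new bond to nitrogen was developed, so that C5-N1 should change before C3-C5. The forecaster pictured a single slide of C5 from carbon to nitrogen, and it expected no intermediate and no plateau on the way.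

Two conventions are needed to follow the path. For the bonds, by bond order is meant the Wiberg bond order in the IAO basis. For the energies, barriers are counted from the minimum at the reactant end of the path; unless something else is named they are given in electronic energy, in the gas phase, at B3LYP-D3(BJ)/def2-SVP.

The place to look on the reactant side of the path is the triangle of N1, C3 and C5, with its two changing edges. There the calculation gives the following state of the molecule: 26% into the stretch of the path in which the bonds change, the electronic energy at B3LYP-D3(BJ)/def2-SVP in the gas phase stands at 65.5 kcal/mol above the minimum at the reactant end of the path; C5-N1 is 1.86 Å long (bond order 0.19), C3-C5 is 1.69 Å long (0.82).

How high is the top of the path? The calculation gives a barrier in electronic energy above the minimum at the reactant end of the path at B3LYP-D3(BJ)/def2-SVP in the gas phase that comes to 89.1 kcal/mol. A second treatment on the same geometries gives a barrier in electronic energy above the minimum at the reactant end of the path at ωB97M-V/def2-TZVP//B3LYP-D3(BJ)/def2-SVP in the gas phase that comes to 92.3 kcal/mol. On the height: the blind forecast of 50.0 kcal/mol for the barrier in electronic energy above the minimum at the reactant end of the path at B3LYP-D3(BJ)/def2-SVP in the gas phase lies 39.1 kcal/mol under the calculated value.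

Where does the transition state stand among the bond changes? On its position: the blind forecast that the transition state would be late holds: judged by how far the bond changes have come, the transition state is late.

What remains is the product end of the stretch, where the same two edges of the triangle can be inspected again. In the calculation, 100% into the stretch of the path in which the bonds change, the electronic energy at B3LYP-D3(BJ)/def2-SVP in the gas phase stands at 70.4 kcal/mol above the minimum at the reactant end of the path; C5-N1 is 1.48 Å long (bond order 0.86), C3-C5 is 2.33 Å long (0.02).

Does the path show any break between its ends? On its shape: the blind forecast that the path would run in one stage holds: the path has a single stage.

One question is still open. On the sequence: the forecast that C5-N1 would change before C3-C5 along the path stays open: the calculation does not settle it.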